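`C[C:8]1(C)[C:9](=O)[O:5][C@@H:2]1c1ccoc1>>C[C:8](C)=[CH:2]c1ccoc1.O=[C:9]=[O:5]`

`COc1ccccc1[C@H:2]1[O:5][C:9](=O)[C:8]1(C)C>>COc1ccccc1[CH:2]=[C:8](C)C.O=[C:9]=[O:5]`

Each of the two reactions drawn here, read from left to right, is a loss of carbon dioxide from a beta-lactone ([2+2] cycloreversion to an alkene).

What stays the same in the 3-furyl member and the 2-methoxyphenyl member is the core: a four-membered lactone ring made of one oxygen and three carbons. Going round that ring, C2 is bonded to O5, O5 to the carbonyl carbon C9, C9 to C8, and C8 back to C2. C8 carries two methyl groups and no hydrogen. C2 carries one hydrogen and the aryl group, and it is a stereocentre. Two bonds break in each reaction: C8-C9 and C2-O5. C8-C2 rises to a double bond, and O5-C9 rises to a double bond.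

The one group that changes is the group on C2. In the 3-furyl member it is a five-membered ring holding one oxygen. In the 2-methoxyphenyl member it is a benzene ring with a methoxy group on the ring carbon next to the one bonded to C2. In both members this group sits directly on C2, an atom of the breaking C2-O5 bond.

Each reaction gives carbon dioxide, made up of C9, O5 and the carbonyl oxygen, and an alkene. In that alkene, C2 carries the hydrogen and the aryl group of its member, and C8 carries the two methyl groups.

Both members' barriers are counted from the reactant at its lowest located minimum; no structure is optimised anew for either level: the geometries are those of B3LYP-D3(BJ)/def2-SVP; a gap is called only where it is larger than 1.0 kcal/mol; all barriers here are electronic energies in the gas phase.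

For the 3-furyl member the barrier at M06-2X/def2-TZVP is 39.6 kcal/mol, for the 2-methoxyphenyl member it is 44.3 kcal/mol; the 3-furyl member's is the lower by 4.7 kcal/mol.

At ωB97M-V/def2-TZVP, the 3-furyl member has a barrier of 39.4 kcal/mol and the 2-methoxyphenyl member one of 44.0 kcal/mol: the two lie 4.6 kcal/mol apart, and the 3-furyl member has the lower barrier.

The change from M06-2X/def2-TZVP to ωB97M-V/def2-TZVP moves the 3-furyl member's barrier by -0.2 kcal/mol and the 2-methoxyphenyl member's by -0.3 kcal/mol; with its sign, as the 2-methoxyphenyl member's barrier less the 3-furyl member's, the gap reads +4.7 kcal/mol and then +4.6 kcal/mol: a move of 0.1 kcal/mol.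

Among 196 counted pairs that 106 reactions of the class form, barriers move by 0.6 kcal/mol in the median, gaps by 0.3 kcal/mol, each taken without its sign; in eight of ten pairs the gap moves by 0.5 kcal/mol at most; where the gap is called at M06-2X/def2-TZVP, in 145 pairs, the order holds at ωB97M-V/def2-TZVP in 139, turns in none and is too close to call in 6; this pair is one of those counted.

When a further pair of the class is taken up, the gap at M06-2X/def2-TZVP stands for the gap at ωB97M-V/def2-TZVP, give or take 0.5 kcal/mol in eight cases of ten; the barriers themselves move at least twice as far: 0.6 kcal/mol in the median against 0.3 kcal/mol; these numbers leave aside how near either level comes to the truth.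

Worked on this pair: a move of 0.1 kcal/mol, within the 0.5 kcal/mol that eight of ten keep; and the order stands: the lower barrier is the 3-furyl member's at M06-2X/def2-TZVP and at ωB97M-V/def2-TZVP.

How often such an estimate holds was counted on some computed cases of the class; for further cases it may hold less often.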